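A: How high is the barrier for `COc1ccc([C:2]#[N+:5][CH2-:8])cc1.C[Se][CH:1]=[CH2:7]>>COc1ccc([C:2]2=[N:5][CH2:8][C@H:1]([Se]C)[CH2:7]2)cc1`, and how much does that number differ from level to level?

B: Start with the bonds. C2-C7 and C8-C1 are the two bonds that form, C7-C1 drops to a single bond, and C2-N5 drops from a triple to a double bond. C2 carries the methoxyphenyl ring and C8 is the methylene end beside N5, while C1 carries the selenium and C7 is the terminal methylene of the alkene. Each end of one molecule meets an end of the other, so the product holds a ring of five atoms: C2, N5, C8, C1 and C7.

As drawn, from left to right, this step is a 1,3-dipolar cycloaddition of a nitrile ylide to an alkene.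

The saddle point of this step and the minima on both sides were optimised at B3LYP-D3(BJ)/def2-SVP, and every other level here is a single point on those structures. Two questions are open. How high is the barrier? And how far does each other level shift it?

Now the energies: what follows is electronic energy at B3LYP-D3(BJ)/def2-SVP in the gas phase wherever nothing else is named, with each barrier counted from the separated molecules. The climb to the saddle point comes out as a 4.3 kcal/mol barrier in electronic energy above the separated molecules at B3LYP-D3(BJ)/def2-SVP in the gas phase. Across the whole step, the calculation gives a -72.3 kcal/mol reaction energy in electronic energy between the separate, relaxed molecules of the two sides at B3LYP-D3(BJ)/def2-SVP in the gas phase.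

We begin with M06-2X/6-31G(d). On the same structures, this single point gives a 4.6 kcal/mol barrier in electronic energy above the separated molecules at M06-2X/6-31G(d)//B3LYP-D3(BJ)/def2-SVP in the gas phase. For the whole step it has a -82.1 kcal/mol reaction energy in electronic energy between the separate, relaxed molecules of the two sides at M06-2X/6-31G(d)//B3LYP-D3(BJ)/def2-SVP in the gas phase. Set against B3LYP-D3(BJ)/def2-SVP, M06-2X/6-31G(d)//B3LYP-D3(BJ)/def2-SVP moves the barrier, counted from the separated molecules, by 0.3 kcal/mol, which counts as about the same, both in electronic energy in the gas phase.

Next stands PBE0-D3(BJ)/def2-TZVP, again a single point. The saddle point now comes with a 4.7 kcal/mol barrier in electronic energy above the separated molecules at PBE0-D3(BJ)/def2-TZVP//B3LYP-D3(BJ)/def2-SVP in the gas phase. The step as a whole shows a -78.4 kcal/mol reaction energy in electronic energy between the separate, relaxed molecules of the two sides at PBE0-D3(BJ)/def2-TZVP//B3LYP-D3(BJ)/def2-SVP in the gas phase. Set against B3LYP-D3(BJ)/def2-SVP, PBE0-D3(BJ)/def2-TZVP//B3LYP-D3(BJ)/def2-SVP moves the barrier, counted from the separated molecules, by 0.5 kcal/mol, which counts as about the same, both in electronic energy in the gas phase.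

Then we turn to ωB97M-V/def2-TZVP, on those structures once more. This single point yields a 7.1 kcal/mol barrier in electronic energy above the separated molecules at ωB97M-V/def2-TZVP//B3LYP-D3(BJ)/def2-SVP in the gas phase. For the whole step we read a -78.2 kcal/mol reaction energy in electronic energy between the separate, relaxed molecules of the two sides at ωB97M-V/def2-TZVP//B3LYP-D3(BJ)/def2-SVP in the gas phase. Set against B3LYP-D3(BJ)/def2-SVP, ωB97M-V/def2-TZVP//B3LYP-D3(BJ)/def2-SVP raises the barrier, counted from the separated molecules, by 2.9 kcal/mol, both in electronic energy in the gas phase.

A last single point remains on those structures. Here the saddle point carries an 8.2 kcal/mol barrier in electronic energy above the separated molecules at ωB97X-D/def2-TZVP//B3LYP-D3(BJ)/def2-SVP in the gas phase. The step as a whole comes with a -76.0 kcal/mol reaction energy in electronic energy between the separate, relaxed molecules of the two sides at ωB97X-D/def2-TZVP//B3LYP-D3(BJ)/def2-SVP in the gas phase. Set against B3LYP-D3(BJ)/def2-SVP, ωB97X-D/def2-TZVP//B3LYP-D3(BJ)/def2-SVP raises the barrier, counted from the separated molecules, by 4.0 kcal/mol, both in electronic energy in the gas phase.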